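Two molecules, and two ways to join them. Both paths start from the same pair and both end in a five-membered ring, and a careful reader begins by asking what exactly separates them. One partner is `C/[N:6]=[N+:9](\C)[N-:1]C(=O)CC#N`, a chain of three nitrogens. N6 carries a methyl group and a double bond to N9; N9 carries a methyl group and the formal plus charge; N1 carries the formal minus charge and an acyl group that ends in a cyano group. The other partner is `Cl[C:7]#[CH:8]`, a triple bond with chlorine on C7 and hydrogen on C8.

The two ends of the nitrogen chain must each find a carbon of the alkyne, and the alkyne can be offered in two orientations. Path 1 is drawn as `C/[N:6]=[N+:9](\C)[N-:1]C(=O)CC#N.Cl[C:7]#[CH:8]>>C[N:6]1[N:9](C)[N:1](C(=O)CC#N)[C:7](Cl)=[CH:8]1`: N6-C8 forms and N1-C7 forms. Path 2 is drawn as `C/[N:6]=[N+:9](\C)[N-:1]C(=O)CC#N.Cl[C:7]#[CH:8]>>C[N:6]1[N:9](C)[N:1](C(=O)CC#N)[CH:8]=[C:7]1Cl`: N6-C7 forms and N1-C8 forms. The bonds made are what differ, and with them the product. On path 1 the chlorine-bearing C7 ends up bonded to N1, beside the acyl group, and the hydrogen-bearing C8 ends up on N6, giving `C[N:6]1[CH:8]=[C:7](Cl)[N:1](C(=O)CC#N)[N:9]1C`. On path 2 the pairing is crossed: C7 and its chlorine end up on N6, and C8 ends up on N1, giving `C[N:6]1[C:7](Cl)=[CH:8][N:1](C(=O)CC#N)[N:9]1C`. The rest of the drawing is common to both. N6-N9 drops to a single bond, C8-C7 goes from drawn triple to drawn double, and the ring shows no formal charges. On each path the reacting atoms form a ring of five atoms at the transition state.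

What has to be known, then? How high is the barrier on each path? Is there a gap between the two barriers, and how wide is it? Do the two saddle points differ in any way that can be named? Do the two ring products differ in energy?

Any barrier needs its terms stated: barriers are counted from the separated molecules; unless something else is named they are given in electronic energy, in the gas phase, at ωB97M-V/def2-TZVP//B3LYP-D3(BJ)/def2-SVP. For the two orientations, from path 2 to path 1 the barrier in electronic energy above the separated molecules at ωB97M-V/def2-TZVP//B3LYP-D3(BJ)/def2-SVP in the gas phase goes up by 1.9 kcal/mol, from 11.5 kcal/mol to 13.4 kcal/mol. With that gap in hand, path 2 is favoured over path 1, of the paths computed.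

A gap alone describes the saddle points in no detail, and those come next. For what follows, bond orders are Wiberg bond orders in the IAO basis and charges are IAO charges, at B3LYP-D3(BJ)/def2-SVP. Where on the way from the separate molecules to the ring do the two saddle points stand? The transition state is early in both paths. And how do the paths compare in overall progress? The two paths are about the same in the mean share of their change in bond order that the two forming bonds have made, the charge on N6 and the charge on N1, all at the transition state.

That leaves the question of what differs. Does each path make its two new bonds at an even pace? The synchronicity at the transition state of path 2, 1.00, is larger than that at the transition state of path 1, 0.89. For the pair of bonds on path 2, N1-C8 and N6-C7 are about equally far along at the transition state of path 2.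

Then the alkyne carbons, whose charges at the saddle point no drawing can supply. On path 1, C8 meets N6 and C7 meets N1; on path 2 the partners are crossed. How is the charge shared out between the two carbons? Path 1 shows -0.23 e on C8 at the transition state of path 1 and -0.09 e on C7. Path 2 shows -0.12 e on C7 at the transition state of path 2 and -0.19 e on C8.

The products are different molecules, and their energies need a check of their own. How do the two rings compare? The reaction energy in electronic energy between the separate, relaxed molecules of the two sides at ωB97M-V/def2-TZVP//B3LYP-D3(BJ)/def2-SVP in the gas phase on path 1, -62.6 kcal/mol, is higher than that on path 2, -65.7 kcal/mol.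

The structures themselves were optimised with a second method. What barriers does that method give on its own? The barrier in electronic energy above the separated molecules at B3LYP-D3(BJ)/def2-SVP in the gas phase on path 1, 8.1 kcal/mol, is higher than that on path 2, 5.9 kcal/mol.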